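`O=[C:9]=[CH:3]F.COC(C[CH:6]=[O:8])OC>>COC(C[C@H:6]1[C@@H:3](F)[C:9](=O)[O:8]1)OC`

`O=[C:9]=[CH:3]Cl.COC(C[CH:6]=[O:8])OC>>COC(C[C@@H:6]1[C@H:3](Cl)[C:9](=O)[O:8]1)OC`

Each of the two reactions drawn here, read from left to right, is a [2+2] cycloaddition of a ketene with a carbonyl compound to a beta-lactone.

The fluoro member and the chloro member share one carbonyl partner: an aldehyde whose carbonyl carbon C6, double-bonded to O8, carries a hydrogen and a methylene group, and that methylene group leads on to a carbon bearing two methoxy groups. The other partner in each reaction is a ketene, in which C9 stands between a terminal oxygen and C3, with a double bond to each. C3 carries one hydrogen and one halogen. That halogen is the one group that is changed: fluorine in the fluoro member, chlorine in the chloro member. The same bonds change in both reactions. C3-C6 forms between the outer ketene carbon and the aldehyde carbon, and C9-O8 forms between the central ketene carbon and the aldehyde oxygen. C3-C9 drops to a single bond, and C6-O8 drops to a single bond. The halogen sits directly on an atom of a new carbon-carbon bond, whereas the two methoxy groups lie further off, beyond the methylene group. The product of each reaction is a four-membered ring of three carbons and one oxygen. It bears a ring carbonyl group, the halogen on the neighbouring carbon, and the acetal side chain on the next.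

No lower barrier is named where the two lie within 1.0 kcal/mol; the energies at both levels rest on the geometries optimised at B3LYP-D3(BJ)/def2-SVP; every barrier below is an electronic energy in the gas phase; the zero of both barriers is the separated molecules.

At B3LYP/def2-SVP the barrier is 17.1 kcal/mol for the fluoro member and 19.9 kcal/mol for the chloro member: the fluoro member has the lower barrier, by 2.8 kcal/mol.

The barriers at B3LYP-D3(BJ)/def2-SVP are 12.4 kcal/mol for the fluoro member and 13.8 kcal/mol for the chloro member; the fluoro member's is the lower by 1.4 kcal/mol.

From B3LYP/def2-SVP to B3LYP-D3(BJ)/def2-SVP the fluoro member's barrier moves by -4.7 kcal/mol and the chloro member's by -6.1 kcal/mol; the gap, the chloro member's barrier less the fluoro member's, goes from +2.8 kcal/mol to +1.4 kcal/mol: a move of 1.4 kcal/mol.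

Across 461 counted pairs of 357 reactions in this class, 5.6 kcal/mol is the median size of a barrier's move and 0.7 kcal/mol that of a gap's; eight of ten gaps move by 1.4 kcal/mol or less; where the gap is called at B3LYP/def2-SVP, in 356 pairs, the order holds at B3LYP-D3(BJ)/def2-SVP in 318, turns in 1 and is too close to call in 37; the count takes in this pair too.

Where a further pair of the class comes in, the gap at B3LYP/def2-SVP stands for the gap at B3LYP-D3(BJ)/def2-SVP, give or take 1.4 kcal/mol in eight cases of ten; a barrier by itself moves by 5.6 kcal/mol in the median, at least twice as far as a gap (0.7 kcal/mol); what is counted is what the change of level does to a pair's gap, not the error of either level.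

For this pair the gap's move is 1.4 kcal/mol: within the 1.4 kcal/mol that covers eight cases of ten; the fluoro member has the lower barrier at B3LYP/def2-SVP and at B3LYP-D3(BJ)/def2-SVP alike: the order holds.

How often such an estimate holds was counted on some computed cases of the class; for further cases it may hold less often.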